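`CO[C@@H]1[C@H](C=O)[C@H:8]2[CH:3]=[CH:5][C@@H:9]1[C:4](=O)[O:2]2`

Start with what the drawing itself will vouch for. The reactant holds a six-membered carbon ring. A bridge of C4 and O2 spans C9 and C8 of that ring: C4 carries the carbonyl oxygen and is bonded to C9, while O2 is bonded to C8. The ring carbon next to C9 bears the methoxy group, the ring carbon next to C8 bears the formyl group, and C3 and C5 share the double bond that lies between C8 and C9. The step as drawn is `CO[C@@H]1[C@H](C=O)[C@H:8]2[CH:3]=[CH:5][C@@H:9]1[C:4](=O)[O:2]2>>O=[C:4]=[O:2].CO[C@@H]1[C@H](C=O)[CH:8]=[CH:3][CH:5]=[CH:9]1`. The step drawn here, read from left to right, is a retro-Diels-Alder loss of carbon dioxide from the bicyclic adduct of a 2-pyrone and an alkene.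

Which bonds must go? Reading the two sides against each other, C9-C4 and C8-O2 break. C5-C3 drops to a single bond, C9-C5 and C3-C8 rise to double bonds, and O2-C4 rises to a double bond in the carbon dioxide.

From the structures alone one would expect a single transition state with no intermediate, on a path of one stage. The forecaster reasoned that C8-O2 was the weaker bond and should stretch first. It expected C9-C4 to go later along the same descent. The forecaster reasoned that the conjugated diene and the carbon dioxide would make the reaction strongly exothermic, and that the transition state should therefore lie early. The forecaster also guessed a value for the barrier.

All of that waits for the calculation. What follows is electronic energy at B3LYP-D3(BJ)/def2-SVP in the gas phase, with each barrier counted from the minimum at the reactant end of the path, wherever nothing else is named. Bond orders are Wiberg bond orders in the IAO basis.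

Where do C9-C4 and C8-O2 stand on the climb? 23% into the stretch of the path in which the bonds change, the electronic energy at B3LYP-D3(BJ)/def2-SVP in the gas phase stands at 21.3 kcal/mol above the minimum at the reactant end of the path; C9-C4 is 1.57 Å long (bond order 0.87), C8-O2 is 1.88 Å long (0.65).

And where is the top of that climb? The transition state is reached at 52% of the stretch of the path in which the bonds change.

How high is it? The climb comes out as a 39.0 kcal/mol barrier at ωB97M-V/def2-TZVP//B3LYP-D3(BJ)/def2-SVP in the gas phase, in electronic energy, above the minimum at the reactant end of the path. The path itself has a 31.8 kcal/mol barrier at B3LYP-D3(BJ)/def2-SVP in the gas phase, in electronic energy, above the minimum at the reactant end of the path. The blind forecast of 32.0 kcal/mol for the barrier in electronic energy above the minimum at the reactant end of the path at B3LYP-D3(BJ)/def2-SVP in the gas phase was 0.2 kcal/mol too high, which counts as a hit.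

How far have the two breaking bonds gone by then? The blind forecast that the transition state would be early does not hold: at the transition state the two breaking bonds stand, on average, at 54% of their change in bond order; under 40% counts as early and over 60% as late, so it is central; the per cent of the stretch measures something else, the place on the way.

Which of C8-O2 and C9-C4 moves first, if either does? The blind forecast that C8-O2 would change before C9-C4 along the path holds: along the path C9-C4 lags behind C8-O2.

How wide is the gap between them? C8-O2 reaches half of its change at 39% of the stretch of the path in which the bonds change, and C9-C4 reaches half of its change at 60% of that stretch.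

How many stages does the path run in? The blind forecast that the path would run in one stage holds: the path runs in one stage.

What remains of C9-C4 and C8-O2 on the way down? 96% into the stretch of the path in which the bonds change, the electronic energy at B3LYP-D3(BJ)/def2-SVP in the gas phase stands at 12.4 kcal/mol above the minimum at the reactant end of the path; C9-C4 is 2.33 Å long (bond order 0.09), C8-O2 is 2.48 Å long (0.02).

The point at 96% of that stretch is not the path's end: its energy stands 23.0 kcal/mol above the minimum at the product end of the path. For the step as a whole the calculation gives a -10.6 kcal/mol reaction energy at B3LYP-D3(BJ)/def2-SVP in the gas phase, in electronic energy, between the minima at the two ends of the path.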